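`Cl[C:4]#[N+:2][O-:5].O=C1C=CC(=O)[CH:6]=[C:9]1Cl`

The ring in which the bonds change has five members: C4, N2 and O5 of the first partner, and C6 and C9 of the second. The three-atom partner is `Cl[C:4]#[N+:2][O-:5]`, a chain in which C4 carries a chlorine, N2 bears a formal positive charge and O5 a formal negative one. The two-atom partner is `O=C1C=CC(=O)[CH:6]=[C:9]1Cl`, a six-membered ring with two carbonyl groups; C9 carries a chlorine and C6 a hydrogen, and each of them is attached to one of the carbonyl carbons. The product is `O=C1C=CC(=O)[C@H:6]2[O:5][N:2]=[C:4](Cl)[C@@:9]12Cl`, in which a new five-membered ring shares the C9-C6 edge with the six-membered one.

Reading the drawn structures against each other gives the list of changes. C4-C9 forms and O5-C6 forms. C4-N2 drops to a double bond, and C9-C6 drops to a single bond. The other carbon-carbon double bond of the six-membered ring, which bears two hydrogens, is drawn unchanged in the product, as are both carbonyl groups and both carbon-chlorine bonds.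

Three questions are open for this case. How many stages does the path have? Where in the course of the bond changes does the transition state lie? How high is the barrier?

Two conventions are needed for what follows: bond orders are Wiberg bond orders in the IAO basis, and unless something else is named, an energy here is an electronic energy at B3LYP-D3(BJ)/def2-SVP in the gas phase, and a barrier is counted from the complex of the two partners.

On the number of stages, the calculation finds that the path has a single stage. The path can then be followed from the reactant end by watching the two closing contacts, C4-C9 and O5-C6, at chosen points. On the reactant side of the summit, at 26% of the stretch of the path in which the bonds change the electronic energy at B3LYP-D3(BJ)/def2-SVP in the gas phase is 11.9 kcal/mol above the complex of the two partners, with C4-C9 at 2.29 Å (bond order 0.20), O5-C6 at 2.32 Å (0.17).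

The next thing to locate is the summit itself. According to the computed path, the transition state lies at 34% of the stretch of the path in which the bonds change, and judged by how far the bond changes have come, the transition state is early. The climb along this path comes out as a barrier of 12.5 kcal/mol in electronic energy above the complex of the two partners at B3LYP-D3(BJ)/def2-SVP in the gas phase. A single-point refinement on the same geometries yields a barrier of 15.1 kcal/mol in electronic energy above the complex of the two partners at ωB97M-V/def2-TZVP//B3LYP-D3(BJ)/def2-SVP in the gas phase.

Beyond the summit the matter of interest is how each of the two new bonds progresses, taken bond by bond. For the carbon-carbon contact, C4-C9 is half changed at 49% of the stretch of the path in which the bonds change. For the oxygen-carbon contact, O5-C6 is half changed at 56% of that stretch.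

What remains is to look toward the product end, where the five-membered ring is closing and the two contacts can be inspected once again: at 74% of the stretch of the path in which the bonds change the electronic energy at B3LYP-D3(BJ)/def2-SVP in the gas phase is 7.2 kcal/mol below the complex of the two partners, with C4-C9 at 1.71 Å (bond order 0.81), O5-C6 at 1.89 Å (0.64).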